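What is the barrier of the step `F[c:5]1nc[cH:3][n:1][n:8]1.COc1ccccc1C[C:2]#[CH:9]>>COc1ccccc1C[c:2]1[c:5](F)nc[cH:3][cH:9]1.[N:1]#[N:8]`, and how does its value depend on the kind of energy quoted?

C5-C2 and C3-C9 have to form, and C5-N8 and N1-C3 have to break. The six-membered ring of `F[c:5]1nc[cH:3][n:1][n:8]1` carries fluorine on C5, and its neighbouring nitrogens N1 and N8 leave as `N#N`. C2 and C9 are the two alkyne carbons of `[CH:9]#[C:2]Cc1ccccc1OC`. Both are ring atoms in `COc1ccccc1C[c:2]1[cH:9][cH:3]cn[c:5]1F`, a six-membered ring in which fluorine remains on C5 and C2 carries the methylene group with the methoxy-substituted benzene ring.

As drawn, from left to right, this step is a Diels-Alder reaction of a triazine or pyridazine with an alkyne in which dinitrogen leaves in the same kinetic step. From the saddle point the path followed at this level leads down to the aromatic ring and dinitrogen and passes the bicyclic adduct's geometry without stopping at a minimum.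

One saddle point connects these structures, so what number belongs to it? How does that number respond when the kind of energy is exchanged?

Unless the sentence names something else, read every energy as electronic energy at ωB97M-V/def2-TZVP on geometries from B3LYP-D3(BJ)/def2-SVP in the gas phase and every barrier as measured from the separated molecules. The starting value for the step is a 22.0 kcal/mol barrier at ωB97M-V/def2-TZVP//B3LYP-D3(BJ)/def2-SVP in the gas phase, in electronic energy, above the separated molecules.

Zero-point energy is the vibrational energy that a molecule keeps even at absolute zero. With that term, the step has a 22.6 kcal/mol barrier at ωB97M-V/def2-TZVP//B3LYP-D3(BJ)/def2-SVP in the gas phase, in electronic energy with zero-point energy, above the separated molecules. At B3LYP-D3(BJ)/def2-SVP in the gas phase, electronic energy with zero-point energy in place of electronic energy moves the barrier, counted from the separated molecules, by 0.6 kcal/mol: the two values count as about the same.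

Enthalpy is the next kind of energy, and the calculation places the step at a 22.2 kcal/mol barrier at ωB97M-V/def2-TZVP//B3LYP-D3(BJ)/def2-SVP in the gas phase, in enthalpy, above the separated molecules. At B3LYP-D3(BJ)/def2-SVP in the gas phase, enthalpy in place of electronic energy moves the barrier, counted from the separated molecules, by 0.2 kcal/mol: the two values count as about the same.

What happens at free energy? The harmonic treatment yields a 35.7 kcal/mol barrier at ωB97M-V/def2-TZVP//B3LYP-D3(BJ)/def2-SVP in the gas phase, in free energy (harmonic, 1 atm), above the separated molecules. At B3LYP-D3(BJ)/def2-SVP in the gas phase, free energy (harmonic, 1 atm) in place of electronic energy raises the barrier, counted from the separated molecules, by 13.7 kcal/mol.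

The low modes receive their own treatment in the next value, a 36.7 kcal/mol barrier at ωB97M-V/def2-TZVP//B3LYP-D3(BJ)/def2-SVP in the gas phase, in free energy (low modes after Grimme, 1 atm), above the separated molecules. At B3LYP-D3(BJ)/def2-SVP in the gas phase, free energy (low modes after Grimme, 1 atm) in place of electronic energy raises the barrier, counted from the separated molecules, by 14.7 kcal/mol.

The standard state is the remaining choice. With harmonic modes, the step has a 33.8 kcal/mol barrier at ωB97M-V/def2-TZVP//B3LYP-D3(BJ)/def2-SVP in the gas phase, in free energy (harmonic, 1 M), above the separated molecules. With the separate treatment of low modes, the corresponding value is a 34.8 kcal/mol barrier at ωB97M-V/def2-TZVP//B3LYP-D3(BJ)/def2-SVP in the gas phase, in free energy (low modes after Grimme, 1 M), above the separated molecules.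

Where does the step lead? The calculation reports a reaction energy of -100.4 kcal/mol at ωB97M-V/def2-TZVP//B3LYP-D3(BJ)/def2-SVP in the gas phase, in electronic energy, between the minima at the two ends of the path. The step also shows a reaction energy of -97.9 kcal/mol at B3LYP-D3(BJ)/def2-SVP in the gas phase, in electronic energy, between the minima at the two ends of the path.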